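What does the barrier of this aldehyde's ring closure come to, and what margin do I keep for a further step of its kind?

Begin with the ring of atoms in which the bonds change: in `CC(N)(C[CH:9](C)C)[CH:1]=[O:5]>>CC1(N)C[C:9](C)(C)[CH:1]1[OH:5]` the reacting atoms at the saddle point form a ring of four, C9, H9, O5 and C1. Sorted by what happens to the bonds, this step stands with steps that start from one molecule, from two public data sets, recomputed at one level, in which likewise a carbon-carbon bond forms, a hydrogen-oxygen bond forms, a carbon-hydrogen bond breaks and a carbon-oxygen double bond becomes a single bond. Of a structure only the changing bonds, and which of them have an atom in common, decide on membership; 10 non-hydrogen atoms is the largest member's size.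

Now take the structures slowly. The reactant is one open-chain molecule, an aldehyde. C1 is the aldehyde carbon: it carries one hydrogen, is doubly bonded to O5, and has its remaining bond to a carbon that bears a methyl group, an amino group and a methylene group. That methylene group is bonded to C9, a tertiary carbon that carries two methyl groups and H9. H9 is the one hydrogen on C9, and O5 bears none. C1 and C9 stand at the two ends of a chain of four carbons.

Between those two ends, C9-C1 forms. C9-H9 breaks, and O5-H9 forms on the aldehyde oxygen. C1-O5 drops to a single bond.

The product is a cyclobutanol, its four-membered carbon ring closed by the new C9-C1 bond. In it C1 bears a hydroxyl group and one hydrogen, and C9 bears two methyl groups and no hydrogen.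

B3LYP-D3(BJ)/def2-SVP for energies, geometries and harmonic frequencies alike, an ideal gas at 298.15 K and 1 atm; in this class one molecule passes through the saddle point, and barriers count from the minimum at the reactant end of the path. To the electronic barrier are added the changes in zero-point energy and thermal enthalpy and the entropy term, which is minus the temperature times the change in entropy. In free energy the barrier of this step reads 81.0 kcal/mol, in electronic energy 82.7 kcal/mol: they differ by the correction, -1.7 kcal/mol. 96 steps counted for the class: a median correction of -2.3 kcal/mol, four in five between -3.3 kcal/mol and -1.1 kcal/mol; this step's correction lies inside that range. With 2.3 kcal/mol taken off, the electronic barrier met the barrier in free energy within 1.2 kcal/mol in at least four of five counted steps; the same serves for a further step of the class. For this step the median correction gives 80.4 kcal/mol, the computed barrier 81.0 kcal/mol: a gap of 0.6 kcal/mol, inside the margin.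

How often such an estimate holds was counted on some computed cases of the class; for further cases it may hold less often.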